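Let us put the step on the board: `c1(-c2cc(C(Cl)(F)F)n3c(cc(C(=O)Nc4n(-c5ccccc5)ncc4[C:2](=[CH2:1])OCC)n3)n2)occc1.C[CH:8]C>>O([C:2](c1cnn(-c2ccccc2)c1NC(c1cc2n(c(C(F)(F)Cl)cc(-c3ccco3)n2)n1)=O)[CH2:1][CH:8](C)C)CC`. We begin with what sits on the reacting atoms. C1 is a methylene carbon, with two hydrogens and a double bond to C2. C2 carries the ethoxy group and a pyrazole ring, and the neighbouring ring carbon of that pyrazole bears the amide nitrogen. C8 is the radical carbon of the isopropyl radical, with two methyl groups and one hydrogen on it. Between the two sides C1-C8 forms and C1-C2 falls to a single bond, and the product is drawn with its radical centre on C2.

What happens here is an attack of a carbon radical on the methylene end of a vinyl arene.

The forecaster thought of the isopropyl radical as nucleophilic and of the alkene as electron-rich. It reasoned that polar assistance from the oxygen would be absent or slightly adverse. It expected the pyrazole ring to give some conjugative lowering of the transition state. The forecaster assumed that the amide on the ring would twist the alkene out of the ring plane and reduce conjugation. It expected dispersion attraction between the two partners to lower the electronic barrier. The forecaster judged that an early transition state with a conjugating ring should sit a little below the barriers of simple alkyl additions.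

For the energy of the whole step, the forecaster reasoned that trading a pi bond for a sigma bond should release energy. It reasoned that the isopropyl radical would give up its own stabilisation and the enol ether its conjugation, while the new radical at C2 would regain stabilisation from the oxygen and the ring. The forecaster expected an exothermic step.

Now we want numbers, and for these, the zero is the separated molecules, with gas-phase electronic energy, if nothing else is said. The energies and geometries stem from a neural network potential named OrbMol v2.

For the climb to the saddle point, the calculation shows a barrier of 3.0 kcal/mol, in electronic energy, above the separated molecules. The blind guess of 5.0 kcal/mol for the barrier in electronic energy above the isolated molecules lay 2.0 kcal/mol too high. One starting conformer lies behind the barrier.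

Next we change the kind of energy. In the treatment of low modes after Grimme, each vibration's entropy lies between that of a harmonic oscillator and that of a free rotor, the softer vibrations coming closer to the rotor, while zero-point energy and enthalpy stay harmonic. In free energy (Grimme's treatment of low modes, 1 atm and 298 K), the barrier counted from the separated molecules is 14.6 kcal/mol above its value in electronic energy. The computed figure is a barrier of 17.6 kcal/mol, in free energy, above the separate molecules.

Where do we put the zero of the count? From the partners' complex the electronic barrier is 6.3 kcal/mol higher than from the isolated molecules. Electronic energy comes first here, with a barrier of 9.3 kcal/mol, in electronic energy, above the two partners' complex. Beside it stands a barrier of 11.6 kcal/mol, in free energy, above the complex of both partners.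

Now the product side. The step has a reaction energy of -22.3 kcal/mol, in electronic energy, between the two end minima (from the complex, not from the separate molecules). It also has a reaction energy of -28.6 kcal/mol, in electronic energy, between the separated, relaxed molecules of both sides. The blind guess of -25.0 kcal/mol for the reaction energy in electronic energy between the separate, relaxed molecules of both sides proved 3.6 kcal/mol too high. The potential was built to copy ωB97M-V/def2-TZVPD. To match DFT on similar steps, the energy of the separated reactants was raised by four tenths of a kcal/mol.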